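`C[CH2:4][CH2:3][N:9](N)[CH:8](N)N`

The bonds C8-H8 and C3-C4 are to be broken and the bond C4-H8 is to be formed in the reaction `C[CH2:4][CH2:3][N:9](N)[CH:8](N)N>>N[N+:9]([C-:8](N)N)=[CH2:3].C[CH3:4]`. By its class are meant the steps of two public data sets, computed anew, that share its pattern of bonds formed, broken and changed in order between the same elements.

The reactant `C[CH2:4][CH2:3][N:9](N)[CH:8](N)N` is one neutral open-chain molecule with four carbons and four nitrogens, and no atom in it bears a formal charge. Its carbon chain starts at a methyl group, which is attached to C4. C4 is a methylene carbon, with two hydrogens, and its other neighbour is C3. C3 is a methylene carbon as well, and it is attached to N9. N9 bears three substituents: C3, C8 and an amino group, so two nitrogens are directly bonded here. C8 bears H8, N9 and two amino groups. H8 is the sole hydrogen on C8, and the other three positions on that carbon are all taken by nitrogen.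

One molecule stands on the left of the arrow and two stand on the right, and no ring appears in any drawn structure. H8 is attached to C8 on the left and to C4 on the right. In the same step, C3-C4 breaks, which separates C4 and its methyl group from the nitrogen-bearing part of the chain. One product is ethane, `C[CH3:4]`, in which C4 is now a methyl carbon bearing the former H8. The other product is `[CH2:3]=[N+:9](N)[C-:8](N)N`. New in it are a double bond from N9 to the methylene carbon C3, a formal positive charge on N9, and a formal negative charge on C8, which now bears no hydrogen.

On geometries from B3LYP-D3(BJ)/def2-SVP throughout: electronic energies in the gas phase, with barriers from the minimum at the reactant end of the path. Between B3LYP/def2-SVP and B3LYP-D3(BJ)/def2-SVP this step's barrier moves by -0.5 kcal/mol: from 78.9 kcal/mol to 78.4 kcal/mol. The 48 steps of its class computed alike show -0.2 kcal/mol in the median for that change, eight of ten between -0.7 kcal/mol and +0.2 kcal/mol: this step lies inside that span. Between B3LYP/def2-SVP and B3LYP-D3(BJ)/def2-SVP the class's median move is small, -0.2 kcal/mol: on a next step of this class computed alike it is the allowance that counts: 0.5 kcal/mol around the barrier at B3LYP/def2-SVP with the median added, as in eight of ten or more of these steps. For this step the sum is 78.7 kcal/mol and the barrier at B3LYP-D3(BJ)/def2-SVP 78.4 kcal/mol: 0.3 kcal/mol apart, within the allowance; with nothing added the two barriers lie 0.5 kcal/mol apart; this step is one of the 48 steps counted. On the same geometries the more reliable ωB97M-V/def2-TZVP gives this step a barrier of 86.8 kcal/mol.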